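What could the forecaster see, and what not? It had the two drawn molecules, the list of bonds that change, and the method to be used. It had no number at all. Partner A is `COC(=O)[CH:3]=[N+:4]=[N-:1]`, which bears N1, C3 and N4, and partner B is `[CH2:2]=[C:7](C)CC`, which bears C2 and C7. As drawn, C3 carries the ester group and a hydrogen, N4 stands between C3 and N1, and N1 is the end of the chain. In the alkene, C2 is a methylene end, while C7 carries a methyl and an ethyl group. C3-C2 forms and N1-C7 forms, so a ring closes. The product is drawn as a ring of five atoms that holds C7, N1, N4, C3 and C2.

What did the forecaster make of this? The forecaster reasoned that the carbon end of the dipole is its nucleophilic end. It reasoned that the two alkyl groups on C7 push electron density toward C2. To the forecaster, C7 was also the less accessible of the two alkene carbons. It expected the bond to the methylene end to be the shorter of the two at the saddle point, and it expected the nitrogen to stand much further from its carbon. On the barrier, the forecaster argued that a plain alkene offers no strong electronic help. It thought that the ester group stabilises the starting dipole somewhat, and that this would do nothing to ease the climb. A middling barrier was what it expected. The forecaster concluded that the saddle point would come early.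

Now to what has to be known, one item at a time. Is the stationary point a true saddle point? The optimised structure has a single imaginary frequency of 473i cm-1, and its reacting atoms form a ring of five atoms, with the ester carbonyl group s-trans to the C3-N4 bond. How close has the diazo carbon come to the methylene end? The geometry shows C3-C2 at 2.23 Å at the transition state, against C3-C2 at 1.54 Å at the product end of the path. On that distance, the blind forecast of 2.20 Å for C3-C2 at the transition state is 0.03 Å shorter than the calculated value and counts as a hit. Where does the nitrogen stand? In the same structure one finds N1-C7 at 2.21 Å, and the ring ends with N1-C7 at 1.50 Å at the product end of the path. The blind forecast of 2.65 Å for N1-C7 at the transition state is 0.44 Å longer than the calculated value.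

A distance alone does not say how much bonding there is, and a second measure is needed. A word on definitions: by bond order is meant the Wiberg bond order in the IAO basis, by charge the IAO charge, at B3LYP-D3(BJ)/def2-SVP. The analysis yields a C3-C2 bond order of 0.36 at the transition state and an N1-C7 bond order of 0.32. Within the dipole and the alkene it yields a C3-N4 bond order of 1.23, a C2-C7 bond order of 1.53 and an N4-N1 bond order of 2.27. Does charge pass from one molecule to the other? The fragments carry a net charge of -0.01 e on partner A at the transition state and a net charge of 0.01 e on partner B at the transition state. Which stretch does the imaginary mode carry? Of the stretching of the two forming bonds in the imaginary mode, C3-C2 makes up 61%.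

How far along the whole change is this point? On average the two forming bonds stand at 34% of their change in bond order at the transition state. As for the place of the saddle point on the path, the blind forecast that the transition state would be early holds: the transition state is early.

What remains is the energy, and an energy means nothing until its convention is fixed: the level is ωB97X-D/def2-TZVP//B3LYP-D3(BJ)/def2-SVP in the gas phase and the energies are given in electronic energy, unless something else is named; a barrier is counted from the complex of the two partners. What does the ring closure return? The path ends with a reaction energy in electronic energy between the minima at the two ends of the path at ωB97X-D/def2-TZVP//B3LYP-D3(BJ)/def2-SVP in the gas phase that comes to -26.5 kcal/mol. How high is the climb? The calculation arrives at a barrier in electronic energy above the complex of the two partners at ωB97X-D/def2-TZVP//B3LYP-D3(BJ)/def2-SVP in the gas phase that comes to 26.2 kcal/mol. Set against this number, the blind forecast of 19.5 kcal/mol for the barrier in electronic energy above the complex of the two partners at ωB97X-D/def2-TZVP//B3LYP-D3(BJ)/def2-SVP in the gas phase lies 6.7 kcal/mol under the calculated value.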